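Which atoms end up in the ring when this azide meets this alkene, and what does that step come to on each side?

The ring in which the bonds change is built from five atoms, and the labels in the drawn reaction mark them: `N#CC[N:2]=[N+:7]=[N-:9].C[C:1](C=O)=[CH2:4]>>C[C@:1]1(C=O)[N:9]=[N:7][N:2](CC#N)[CH2:4]1`.

As drawn, from left to right, this step is a 1,3-dipolar cycloaddition of an azide to an alkene.

On the left stand two molecules. One is the azide, a chain of three nitrogens, N2, N7 and N9, with a formal positive charge on N7 and a formal negative charge on N9. A cyanomethyl group sits on N2. The other molecule is an aldehyde whose double bond C4-C1 links a methylene end, C4, to C1, and C1 bears a methyl group and a formyl group.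

On the right stands one molecule, a triazoline: a five-membered ring in which C1 is bonded to N9, N9 to N7, N7 to N2, N2 to C4, and C4 to C1. Two bonds are new. N2-C4 forms between the nitrogen bearing the cyanomethyl group and the methylene end, and N9-C1 forms between the terminal nitrogen and the carbon bearing the formyl group. No bond is lost outright: C4-C1 drops to a single bond, and N2-N7 drops to a single bond. The formal charges on N7 and N9 are gone on the right. C1 is a stereocentre in the product, drawn as a single configuration.

Throughout this class two molecules become one; everything here is at B3LYP-D3(BJ)/def2-SVP in the gas phase, the geometries and harmonic frequencies too; each reaction energy is the difference between the separate, relaxed molecules of the two sides: what the product side has, less what the reactant side has; free energies are for ideal gases at 298.15 K, each species at 1 atm.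

This step's reaction energy is -26.7 kcal/mol in electronic energy and -9.6 kcal/mol in free energy: a correction of +17.1 kcal/mol.

Two molecules end as one, so free motion has turned into vibration: the entropy term alone comes to +14.3 kcal/mol; the rest of the correction, +2.8 kcal/mol, is zero-point energy and thermal enthalpy.

Over all 22,021 computed steps in which two molecules become one, whatever their class, none larger than 28 non-hydrogen atoms, +18.1 kcal/mol is the median correction, and from +16.1 kcal/mol to +19.7 kcal/mol lie four in five; without a class to go by, the estimate is the electronic reaction energy plus 18.1 kcal/mol, give or take 2.0 kcal/mol. That margin comes from the classes counted, most of them cycloadditions, and does not hold for every class: many steps that join two molecules add only about 15 kcal/mol.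

In this one class 636 steps are counted: median correction +17.5 kcal/mol, four fifths of them between +16.6 kcal/mol and +18.5 kcal/mol; the step told here stands inside that range.

Knowing the class sharpens the estimate: add 17.5 kcal/mol to the electronic reaction energy of a further step to reach the one in free energy, margin 1.0 kcal/mol, as far as that range reaches from the median; the two margins come from how far the corrections scatter; the error of the level itself is in neither.

On this step the coarser rule gives -8.6 kcal/mol against -9.6 kcal/mol computed: 1.0 kcal/mol apart, inside the coarser rule's margin of 2.0 kcal/mol.

By the class's rule the estimate is -26.7 kcal/mol plus 17.5 kcal/mol, or -9.2 kcal/mol: a gap of 0.4 kcal/mol to the computed -9.6 kcal/mol, inside that rule's margin of 1.0 kcal/mol; on this step the class's rule is the closer of the two.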